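Let us put both molecules on the board and read them as drawn. The acid partner is `C[C:3](O)=[O:9]`: C3 carries a methyl group, a hydroxyl group and the doubly bonded oxygen O9. The aldehyde partner is `C[CH:2]=[O:8]`: C2 carries a methyl group, a hydrogen and the doubly bonded oxygen O8. The product is `C[CH:2]1[O:8][C:3](C)(O)[O:9]1`, a ring of four atoms, two carbons and two oxygens in alternation. To get there, C3-O8 forms and O9-C2 forms. C3-O9 drops to a single bond, and C2-O8 drops to a single bond. The four reacting atoms also make up the ring of the transition state.

What would one expect from these drawings alone? A forecaster who saw only the structures reasoned that two double bonds closing across each other in a four-center fashion have no easy route, and it expected the climb to be costly. The forecaster thought that the hydroxyl group on C3 pushes electron density onto O9. It reasoned that C2 should be the more electrophilic of the two carbons. O9 was therefore expected to reach for C2 first, and O8 was expected to swing in on C3 afterwards. The forecaster pictured one new bond advanced and the other lagging at the saddle, and it guessed a central position for the transition state. It also expected the second bond to catch up after the saddle, so that the path would read as two stages.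

Now we walk the path. Two conventions go on the board: charges are IAO charges and bond orders are Wiberg bond orders in the IAO basis. Also, the level is B3LYP-D3(BJ)/def2-SVP in the gas phase and the energies are given in electronic energy, unless something else is named; a barrier is counted from the complex of the two partners.

We look at the reactant end of the stretch and ask where the two pairs of atoms stand. The calculation gives a point there: 1% into the stretch of the path in which the bonds change, the electronic energy at B3LYP-D3(BJ)/def2-SVP in the gas phase stands at 20.9 kcal/mol above the complex of the two partners; C3-O8 is 2.30 Å long (bond order 0.02), O9-C2 is 2.10 Å long (0.09).

Next we move to the middle and look at the same two contacts. According to the calculation, 50% into that stretch the energy stands at 47.7 kcal/mol; C3-O8 is 1.94 Å long (bond order 0.30), O9-C2 is 1.72 Å long (0.52).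

Where is the top of the path? The calculation says that the transition state lies at 49% of the stretch of the path in which the bonds change. On that position, the blind forecast that the transition state would be central holds: judged by how far the bond changes have come, the transition state is central.

How high is it? For the climb the calculation gives a barrier of 47.8 kcal/mol in electronic energy above the complex of the two partners at B3LYP-D3(BJ)/def2-SVP in the gas phase. On the same geometries a second calculation gives a barrier of 45.4 kcal/mol in electronic energy above the complex of the two partners at ωB97M-V/def2-TZVP//B3LYP-D3(BJ)/def2-SVP in the gas phase. On the height, the blind forecast of 45.0 kcal/mol for the barrier in electronic energy above the complex of the two partners at B3LYP-D3(BJ)/def2-SVP in the gas phase came out 2.8 kcal/mol too low.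

What about the sequence of the two new bonds? For one of them, the calculation finds that O9-C2 reaches half of its change at 47% of the stretch of the path in which the bonds change. For its partner, C3-O8 reaches half of its change at 60% of that stretch. On the sequence, the blind forecast that O9-C2 would change before C3-O8 along the path has the numbers leaning in its favor: they put O9-C2 ahead, though not by enough on every measure for a firm call.

That leaves the overall form of the path, and here the forecast that the path would run in two stages does not hold: along the path the bonds change in one stage.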